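For the step `CC[C:6](C)=[C:1]=O.BrC=[C:5]=[O:9]>>CC[C@@:6]1(C)[C:1](=O)[O:9]/[C:5]1=C\Br`, how high is the barrier, and how far does that number differ from one level of theory to the next?

C6 carries a methyl group and an ethyl group and is doubly bonded to C1, which also holds a doubly bonded oxygen. In the other molecule, C5 is doubly bonded to O9 and to a carbon that holds a bromine atom and a hydrogen. So both alkyl groups stand directly on C6, while the bromine stands one atom away from C5.

The step drawn here, read from left to right, is a [2+2] cycloaddition of two ketenes to a 4-alkylidene beta-lactone (the diketene type).

Two bonds form, C6-C5 and C1-O9. C6-C1 drops to a single bond, and C5-O9 drops to a single bond. The drawn product has a ring of four atoms: C6, C1, O9 and C5. The bromine-bearing carbon stays doubly bonded to C5, outside that ring.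

Two questions are open. How high does the saddle point lie above the two molecules, and what is the reaction energy of the step? The saddle point and the minima on both sides were optimised at B3LYP-D3(BJ)/def2-SVP, and every other level here is a single point on those geometries.

What follows is electronic energy at B3LYP-D3(BJ)/def2-SVP in the gas phase wherever nothing else is named, with each barrier counted from the separated molecules.

The calculation finds a 9.8 kcal/mol barrier in electronic energy above the separated molecules at B3LYP-D3(BJ)/def2-SVP in the gas phase. For the step as a whole there is a reaction energy in electronic energy between the separate, relaxed molecules of the two sides at B3LYP-D3(BJ)/def2-SVP in the gas phase that comes to -36.6 kcal/mol.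

Now the other levels, one functional after another.

Here the step has a 14.9 kcal/mol barrier in electronic energy above the separated molecules at B3LYP/6-31G(d)//B3LYP-D3(BJ)/def2-SVP in the gas phase. Beside it stands a reaction energy in electronic energy between the separate, relaxed molecules of the two sides at B3LYP/6-31G(d)//B3LYP-D3(BJ)/def2-SVP in the gas phase that comes to -32.5 kcal/mol. Set against B3LYP-D3(BJ)/def2-SVP, B3LYP/6-31G(d)//B3LYP-D3(BJ)/def2-SVP raises the barrier, counted from the separated molecules, by 5.1 kcal/mol, both in electronic energy in the gas phase.

Another level follows.

The step now shows a 6.3 kcal/mol barrier in electronic energy above the separated molecules at PBE0-D3(BJ)/def2-SVP//B3LYP-D3(BJ)/def2-SVP in the gas phase. The two sides are separated by a reaction energy in electronic energy between the separate, relaxed molecules of the two sides at PBE0-D3(BJ)/def2-SVP//B3LYP-D3(BJ)/def2-SVP in the gas phase that comes to -44.6 kcal/mol. Set against B3LYP-D3(BJ)/def2-SVP, PBE0-D3(BJ)/def2-SVP//B3LYP-D3(BJ)/def2-SVP lowers the barrier, counted from the separated molecules, by 3.5 kcal/mol, both in electronic energy in the gas phase.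

Then comes a further level.

On the same geometries the step has an 8.2 kcal/mol barrier in electronic energy above the separated molecules at M06-2X/6-31G(d)//B3LYP-D3(BJ)/def2-SVP in the gas phase. With it comes a reaction energy in electronic energy between the separate, relaxed molecules of the two sides at M06-2X/6-31G(d)//B3LYP-D3(BJ)/def2-SVP in the gas phase that comes to -42.3 kcal/mol. Set against B3LYP-D3(BJ)/def2-SVP, M06-2X/6-31G(d)//B3LYP-D3(BJ)/def2-SVP lowers the barrier, counted from the separated molecules, by 1.6 kcal/mol, both in electronic energy in the gas phase.

Another basis set follows.

The step has an 11.0 kcal/mol barrier in electronic energy above the separated molecules at M06-2X/def2-TZVP//B3LYP-D3(BJ)/def2-SVP in the gas phase. Beside it stands a reaction energy in electronic energy between the separate, relaxed molecules of the two sides at M06-2X/def2-TZVP//B3LYP-D3(BJ)/def2-SVP in the gas phase that comes to -35.7 kcal/mol. Set against B3LYP-D3(BJ)/def2-SVP, M06-2X/def2-TZVP//B3LYP-D3(BJ)/def2-SVP raises the barrier, counted from the separated molecules, by 1.2 kcal/mol, both in electronic energy in the gas phase.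

One level remains.

The computed step has a 10.3 kcal/mol barrier in electronic energy above the separated molecules at ωB97X-D/def2-SVP//B3LYP-D3(BJ)/def2-SVP in the gas phase. Next to it stands a reaction energy in electronic energy between the separate, relaxed molecules of the two sides at ωB97X-D/def2-SVP//B3LYP-D3(BJ)/def2-SVP in the gas phase that comes to -42.4 kcal/mol. Set against B3LYP-D3(BJ)/def2-SVP, ωB97X-D/def2-SVP//B3LYP-D3(BJ)/def2-SVP moves the barrier, counted from the separated molecules, by 0.5 kcal/mol, which counts as about the same, both in electronic energy in the gas phase.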